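I read the groups off the drawing: `Cc1cccc([C@H]2CC[C:9]([C@@H](O)[C@@H](N)C(=O)O)N2)c1.COC(=O)[CH:8]=[CH2:7]>>COC(=O)[CH:8][CH2:7][C@@:9]1([C@@H](O)[C@@H](N)C(=O)O)CC[C@H](c2cccc(C)c2)N1`. C9 is the carbon with only three bonds, and it sits in a five-membered ring. Its neighbours are the ring nitrogen, a ring methylene and a side-chain carbon that bears a hydroxyl group. Further along that chain come an amino group and a carboxylic acid group. The methyl-substituted benzene ring sits on the ring carbon at the other side of the nitrogen. In the methyl acrylate, C7 is the bare methylene end of the alkene. C8 carries the ester group.

The step is an attack of a carbon radical on an alkene with an acceptor group.

Now I commit to the bonds. C9-C7 forms. C7-C8 becomes single. That makes one new bond, and nothing breaks as drawn. In the product, C9 has four neighbours, and C8 is the carbon with only three bonds, right beside the ester group.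

What remains open? How far apart are C9 and C7 at the saddle? How much has the alkene bond stretched there? How high does the barrier lie? Where does the step finish?

I take the alkene bond in the reactants: the computation shows C7-C8 at 1.33 Å at the path's start. Now the saddle point, where I find C9-C7 at 2.29 Å in the transition structure, and beside it C7-C8 at 1.37 Å in the transition structure. For comparison, the optimised structure on the other side has C9-C7 of length 1.57 Å in the path's last minimum and C7-C8 at 1.48 Å at the path's product end.

On to the energy. A neural network potential named OrbMol v2 provided both energies and geometries. For what comes next, the zero is the partners' complex, with gas-phase free energy (low modes treated after Grimme, 1 atm and 298 K). The step faces a 7.0 kcal/mol barrier. It closes with a reaction energy of -9.6 kcal/mol, between the minima at either end. Just one starting conformer and arrangement of the partners was followed. The potential approximates ωB97M-V in def2-TZVPD.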